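`C1CCC([C@@H:4]([CH:6]=[CH2:2])[S:5][C:3]#[N:1])C1>>C1CCC(/[CH:4]=[CH:6]/[CH2:2][N:1]=[C:3]=[S:5])C1`

`N#CC[C@H:4]([CH:6]=[CH2:2])[S:5][C:3]#[N:1]>>N#CC/[CH:4]=[CH:6]/[CH2:2][N:1]=[C:3]=[S:5]`

Each of the two reactions drawn here, read from left to right, is a [3,3]-sigmatropic rearrangement of an allylic cyanate or thiocyanate to an isocyanate or isothiocyanate.

In both the cyclopentyl member and the cyanomethyl member the same six atoms react. Each reactant is an allylic thiocyanate: C4 carries the sulfur S5, which is joined to the nitrile carbon C3, and C3 is triply bonded to N1. C4 also carries the vinyl unit of C6 and C2, with C2 as its terminal methylene. C4 is a stereocentre, bearing one hydrogen and one further group. In the same step a new bond N1-C2 forms and S5-C4 breaks. Along the chain, C3-S5 rises to a double bond, C4-C6 rises to a double bond, C6-C2 drops to a single bond, and N1-C3 passes from triple to double. At the transition state the reacting atoms form a ring of six atoms. The one group changed is the further group on C4. The cyclopentyl member has a saturated five-membered carbon ring there, attached through one ring carbon; the cyanomethyl member has a methylene carrying a cyano group. This group stands directly on an atom that loses a bond. Each product is an allylic isothiocyanate, with N1 bonded to C2 and the double bond C4-C6 drawn trans.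

One set of geometries, from B3LYP-D3(BJ)/def2-SVP, serves both levels; for either member a barrier is the height above the reactant at its lowest located minimum; which barrier is the lower is said only for gaps over 1.0 kcal/mol; the kind of energy and the medium stay the same throughout: electronic energy, in the gas phase. The cyclopentyl member comes to a barrier of 23.8 kcal/mol at M06-2X/def2-TZVP, the cyanomethyl member to one of 25.1 kcal/mol: the cyclopentyl member has the lower barrier, by 1.3 kcal/mol. The cyclopentyl member's barrier stands at 24.8 kcal/mol and the cyanomethyl member's at 26.1 kcal/mol at ωB97M-V/def2-TZVP; the gap is 1.3 kcal/mol, and the lower barrier is the cyclopentyl member's. The change from M06-2X/def2-TZVP to ωB97M-V/def2-TZVP moves the cyclopentyl member's barrier by +1.0 kcal/mol and the cyanomethyl member's by +1.0 kcal/mol; the gap, the cyanomethyl member's barrier less the cyclopentyl member's, stays at +1.3 kcal/mol: unchanged to the tenth. Over 206 counted pairs, made of 148 reactions of this class, the sizes of the moves have these medians: 2.4 kcal/mol for a barrier, 0.2 kcal/mol for a gap; for eight of ten gaps the move is 0.3 kcal/mol or less; of the 139 pairs whose gap is called at M06-2X/def2-TZVP, the order at ωB97M-V/def2-TZVP is the same in 134, the reverse in none and too close to call in 5; this pair is one of those counted. Turning to a further pair of the class, the gap at M06-2X/def2-TZVP carries over to ωB97M-V/def2-TZVP as it is, within 0.3 kcal/mol in eight cases of ten; a barrier by itself moves by 2.4 kcal/mol in the median, at least twice as far as a gap (0.2 kcal/mol); these numbers are on the change of level alone, not on how true either level is. For this pair the gap's move is 0.0 kcal/mol: within the 0.3 kcal/mol that covers eight cases of ten; the order of the two holds, with the cyclopentyl member the lower at M06-2X/def2-TZVP as at ωB97M-V/def2-TZVP.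

How often such an estimate holds was counted on some computed cases of the class; for further cases it may hold less often.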